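`CC(C)/[CH:8]=[CH:7]/[CH2:2][O:4][C:5]#[N:9]`

Six atoms carry every change in this step: C8, C7, C2, O4, C5 and N9. In the reactant `CC(C)/[CH:8]=[CH:7]/[CH2:2][O:4][C:5]#[N:9]` they form a chain. C8 and C7 share a double bond, C7 is bonded to the methylene carbon C2, C2 to O4, O4 to C5, and C5 holds N9 by a triple bond. C8 also bears the isopropyl group, which takes no part in the bond changes.

What has to happen to reach `CC(C)[C@@H:8]([CH:7]=[CH2:2])[N:9]=[C:5]=[O:4]`? One bond, N9-C8, forms, and one bond, O4-C2, breaks. C7-C8 drops to a single bond, while C2-C7 rises to a double bond. In the other arm of the chain, C5-O4 rises to a double bond and N9-C5 drops to a double bond. The cyanate group bound through oxygen is thus turned into an isocyanate group bound through nitrogen, and C8 becomes a stereocentre.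

What shape does the saddle point have? There the two ends of the chain, N9 and C8, meet, and the reacting atoms form a ring of six atoms.

On which structures do the energies stand? The saddle point and the minima on both sides were optimised once, and every other level is a single point on those structures. For the convention, the level is B3LYP-D3(BJ)/def2-SVP in the gas phase and the energies are given in electronic energy, unless something else is named; a barrier is counted from the reactant at its lowest located minimum.

How high is the barrier at the level of the geometries, and what do the three other levels give for it? According to the calculation, the barrier in electronic energy above the reactant at its lowest located minimum in the gas phase, always with the saddle point and the minima on both sides as optimised at B3LYP-D3(BJ)/def2-SVP, comes to 13.1 kcal/mol at B3LYP-D3(BJ)/def2-SVP, 19.8 kcal/mol at M06-2X/6-311+G(d,p), 17.6 kcal/mol at ωB97M-V/def2-TZVP and 17.0 kcal/mol at ωB97X-D/6-311+G(d,p).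

What does the step release or cost? With the geometry's own level the answer is a reaction energy of -30.1 kcal/mol in electronic energy between the separate, relaxed molecules of the two sides at B3LYP-D3(BJ)/def2-SVP in the gas phase. The second level yields a reaction energy of -25.3 kcal/mol in electronic energy between the separate, relaxed molecules of the two sides at M06-2X/6-311+G(d,p)//B3LYP-D3(BJ)/def2-SVP in the gas phase. Next comes a reaction energy of -26.1 kcal/mol in electronic energy between the separate, relaxed molecules of the two sides at ωB97M-V/def2-TZVP//B3LYP-D3(BJ)/def2-SVP in the gas phase. The remaining single points lead to a reaction energy of -28.4 kcal/mol in electronic energy between the separate, relaxed molecules of the two sides at ωB97X-D/6-311+G(d,p)//B3LYP-D3(BJ)/def2-SVP in the gas phase.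

How far does each barrier stand from that of the geometry's own level? Going from B3LYP-D3(BJ)/def2-SVP to M06-2X/6-311+G(d,p)//B3LYP-D3(BJ)/def2-SVP, in electronic energy in the gas phase, raises the barrier, counted from the reactant at its lowest located minimum, by 6.7 kcal/mol. Going from B3LYP-D3(BJ)/def2-SVP to ωB97M-V/def2-TZVP//B3LYP-D3(BJ)/def2-SVP, in electronic energy in the gas phase, raises the barrier, counted from the reactant at its lowest located minimum, by 4.5 kcal/mol. Going from B3LYP-D3(BJ)/def2-SVP to ωB97X-D/6-311+G(d,p)//B3LYP-D3(BJ)/def2-SVP, in electronic energy in the gas phase, raises the barrier, counted from the reactant at its lowest located minimum, by 4.0 kcal/mol.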